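The forecaster's first thought on seeing the structures would be to name the step that joins them. The step as drawn is `CC[C:6]#[N+:1][N-:7]C.c1coc([C:4]#[CH:8])n1>>CC[c:6]1[n:1][n:7](C)[c:4](-c2ncco2)[cH:8]1`. As drawn, from left to right, this step is a 1,3-dipolar cycloaddition of a nitrile imine to an alkyne. Partner A is `CC[C:6]#[N+:1][N-:7]C`, which bears N1, C6 and N7, and partner B is `[CH:8]#[C:4]c1ncco1`, which bears C4 and C8. In partner A an ethyl group stands on C6 and a methyl group stands on N7, with N1 between C6 and N7. In partner B the triple bond joins the terminal carbon C8 to C4, and C4 bears the oxazole ring. Two bonds must form, C6-C8 and N7-C4. The product has a new five-membered ring that holds C6, N1, N7, C4 and C8.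

From these structures the forecaster reasoned that the new ring should release a great deal of energy as it forms. It concluded that so strongly exothermic a step should reach an early transition state with long forming bonds. The forecaster judged the nitrogen end of partner A to be the poorer nucleophile. It also reasoned that the oxazole ring should make C4 the harder carbon to reach. The forecaster pictured N7-C4 as the longer of the two forming bonds at the transition state. It thought of partner A as a reactive dipole with a small orbital gap to the alkyne. It argued that the oxazole ring should reduce that gap further, and that this should keep the barrier above the weakly bound complex down.

The calculation begins with the frontier orbitals, where partner A has the HOMO of partner A at -5.7 eV at B3LYP-D3(BJ)/def2-SVP and partner B has the LUMO of partner B at -1.3 eV at B3LYP-D3(BJ)/def2-SVP. The two remaining frontier levels are the HOMO of partner B at -6.8 eV at B3LYP-D3(BJ)/def2-SVP and the LUMO of partner A at -0.2 eV at B3LYP-D3(BJ)/def2-SVP. Of the two ways to pair these levels, the gap from the HOMO of partner B to the LUMO of partner A at B3LYP-D3(BJ)/def2-SVP, 6.6 eV, is larger than the gap from the HOMO of partner A to the LUMO of partner B at B3LYP-D3(BJ)/def2-SVP, 4.4 eV.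

Energies of the step come next. The setting, unless another is named: electronic energy, ωB97M-V/def2-TZVP//B3LYP-D3(BJ)/def2-SVP, the gas phase, with a barrier measured from the complex of the two partners. Over the whole step the calculation arrives at a reaction energy that comes to -113.6 kcal/mol in electronic energy between the minima at the two ends of the path at ωB97M-V/def2-TZVP//B3LYP-D3(BJ)/def2-SVP in the gas phase. The climb from the complex to the transition state comes out as an 8.8 kcal/mol barrier in electronic energy above the complex of the two partners at ωB97M-V/def2-TZVP//B3LYP-D3(BJ)/def2-SVP in the gas phase. The blind forecast of 13.0 kcal/mol for the barrier in electronic energy above the complex of the two partners at ωB97M-V/def2-TZVP//B3LYP-D3(BJ)/def2-SVP in the gas phase came out 4.2 kcal/mol too high. As for the course of the step, the path runs in one stage.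

The geometry of the new carbon-carbon bond is the next question. The product end of the path has a C6-C8 distance of 1.41 Å at the product end of the path, and the optimised transition state has a C6-C8 distance of 2.27 Å at the transition state. The forecast of 2.20 Å for C6-C8 came out 0.07 Å too short, which counts as a hit. The new bond to nitrogen is treated the same way: the product end of the path has an N7-C4 distance of 1.37 Å at the product end of the path, and the transition state has an N7-C4 distance of 2.66 Å at the transition state. The forecast of 2.55 Å for N7-C4 came out 0.11 Å too short, which counts as a hit.

Electron distribution and bonding remain. The bond orders are of Wiberg's kind, in the IAO basis and the charges are IAO charges, at B3LYP-D3(BJ)/def2-SVP. The carbon end of partner A carries -0.08 e on C6 at the reactant end of the path and 0.02 e on C6 at the transition state. Its nitrogen end carries -0.26 e on N7 at the reactant end of the path and -0.21 e on N7 at the transition state. On partner B, the terminal carbon carries -0.17 e on C8 at the reactant end of the path and -0.19 e on C8 at the transition state. The carbon bearing the oxazole ring carries -0.04 e on C4 at the reactant end of the path and -0.06 e on C4 at the transition state. For each molecule as a whole, partner A has given up 0.14 e of charge at the transition state, and partner B has taken up 0.14 e of charge at the transition state.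

Among the bonds already present in the partners, the computed structure has an N1-N7 bond order of 1.50 at the transition state, a C6-N1 bond order of 2.07 and a C8-C4 bond order of 2.58. The two new contacts show a C6-C8 bond order of 0.25 and an N7-C4 bond order of 0.12. In terms of progress, C6-C8 stands at 18% of its change in bond order, and N7-C4 stands at 9% of its change in bond order. The two forming bonds have made 13% of their change in bond order on average. Along the path C6-C8 changes before N7-C4. As to where the transition state stands on the path, the blind forecast that the transition state would be early holds: the saddle point is early.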